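In `Fc1ccc(-c2cc[n:2]cc2)cc1.[CH2:8]1[O:1][O:4]1>>Fc1ccc(-c2cc[n+:2]([O-:1])cc2)cc1.[CH2:8]=[O:4]` the reacting nitrogen, N2, is a ring atom of a six-membered pyridine ring and carries no substituent of its own. Its two ring neighbours are carbons that each bear a hydrogen. The ring carbon opposite N2 bears a phenyl ring with a fluorine at its para position. The partner is a three-membered ring of C8, O1 and O4: two oxygens joined to each other, and both joined to C8, a methylene carbon that bears two hydrogens.

The step drawn here, read from left to right, is an oxidation of a pyridine at nitrogen to its N-oxide by a dioxirane.

Which of the two oxygens ends up on the nitrogen? The labels place O1 there: the new bond N2-O1 forms at the ring nitrogen.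

What does O1 give up in exchange? Both of its bonds within the three-membered ring: O1-O4 breaks and O1-C8 breaks. The three-membered ring is lost with them.

What becomes of C8 and O4? The bond between them remains, and O4-C8 rises to a double bond. O4 now bears C8 alone, and the pair leaves as the small carbonyl molecule `C=O`.

What is new in the other product? In `[O-:1][n+:2]1ccc(-c2ccc(F)cc2)cc1`, N2 bears O1 and a formal positive charge, while O1 bears a formal negative charge and is bound to N2 alone.

Electronic energies in the gas phase, barriers from the separated molecules; both levels on geometries from B3LYP-D3(BJ)/def2-SVP.

From M06-2X/def2-TZVP to ωB97M-V/def2-TZVP this step's barrier goes from 24.0 kcal/mol to 20.6 kcal/mol: by -3.4 kcal/mol.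

In its class the 33 steps computed alike have a median move of -3.4 kcal/mol; between -3.6 kcal/mol and -3.2 kcal/mol fall eight of ten moves: this step lies inside that span.

For a next step of this class computed alike, add the class's median to its barrier at M06-2X/def2-TZVP and allow 0.2 kcal/mol either way for the barrier at ωB97M-V/def2-TZVP: the sum lay that near in eight of ten or more of the steps counted.

If nothing is added, this step's barrier at M06-2X/def2-TZVP is 3.4 kcal/mol off the one at ωB97M-V/def2-TZVP; adding the median gives 20.6 kcal/mol and leaves 0.0 kcal/mol: within the allowance.

The 33 steps counted include this step.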